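`O=C1Oc2ccccc2N/[C:5]1=[CH:3]\[C:7]([N:1]1[CH2:2]COC[CH2:6]1)=[O:4]`

Every bond stays in place on both sides of this step: the benzene ring, the ring fused to it that holds the ester and the amino group, the link between C5 and C3, and the morpholine ring all come through unchanged. Here is what we have on the board.

`O=C1Oc2ccccc2N/[C:5]1=[CH:3]\[C:7]([N:1]1[CH2:2]COC[CH2:6]1)=[O:4]`

The moving part is C7-N1, which ties the carbonyl carbon C7, bearing O4, to the morpholine nitrogen N1. C2 and C6 are the two ring carbons bonded to N1, and we follow them through the turn. The step is a rotation about the bond from carbon to nitrogen in a tertiary amide. C2 and C6 trade places: C2 is on the side of O4 before the turn, C6 after the turn. C2 and C6 are alike in the drawing, so any gap between the ends comes from the shape of the rest. We have a calculation for this turn. Energies and structures were obtained with OrbMol v2 (a neural network potential). Before we open it, we set down the forecast written from the drawing alone.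

The forecaster traced the barrier mainly to breaking the donation of N1's lone pair into the carbonyl at C7. With C2 and C6 almost equivalent, the exchange looked close to degenerate, with the two ends at almost the same energy. The double bond held C7 on the same side as the ring amino group, whose hydrogen was taken to bond to O4 and close a chelate, a link judged to survive the turn and even strengthen once N1 stopped donating. That ring nitrogen also fed the carbonyl through C5 and C3, so N1 was seen as competing with a vinylogous donor, and the ether oxygen of the morpholine was thought to make N1 a poorer donor still. Both effects pulled the barrier down, while polarization of the carbonyl by the hydrogen bond pushed it up a little, and the net estimate landed somewhat below an ordinary tertiary amide in the gas phase. At the top, the forecaster pictured N1 pyramidalized with its lone pair perpendicular to the carbonyl system and C7-N1 stretched toward a single-bond value.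

Now we open the calculation and start with the energies. The scale is gas-phase electronic energy, from the starting minimum, unless noted. The turn costs a barrier of 13.5 kcal/mol in electronic energy, and the same climb comes to a free energy barrier of 13.7 kcal/mol at 298 K (low modes treated after Grimme). The path was traced from one initial conformer. For the barrier in electronic energy the guess, 13.5 kcal/mol, equals what was computed. Next we compare the two ends of the path. End minus start is 0.0 kcal/mol in electronic energy, too little to call one the lower. In free energy at 298 K the end lies at 0.0 kcal/mol against the start. Just one of the two ways over the top was computed.

We now go to the board and sketch the atoms around the turning bond. At the transition state both groups on N1 lean toward O4, one on each face of the carbonyl plane. The torsion O4-C7-N1-C6 reads 61° at the saddle point, against about 170° before the turn and about -10° after the turn. The dihedral angle O4-C7-N1-C2 reads -61° at the transition state, against about 10° before the turn and about -175° after the turn. Then we read the turning bond itself. At the transition state C7-N1 is 1.44 Å; it is 1.36 Å before the turn and 1.36 Å after the turn. The forecast of 1.45 Å for the axis at the transition state lay 0.01 Å too long. We finish at the nitrogen, the carbonyl and the chain behind it. At the saddle point the angle sum at N1 comes to about 330°; it is 358° before the turn and 358° after the turn. C7-O4 reads 1.23 Å at the transition state, against 1.24 Å before the turn and 1.24 Å after the turn. The departure from flat about C3-C7 stays at about 0° throughout. One note on these numbers goes at the foot of the board. The potential imitates ωB97M-V/def2-TZVPD.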